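`[N:7]1([CH2:1][C@H:4]([CH2:6][CH2:2][CH2:8]1)[NH:9]c1ncnc2[nH]cc(C(N3CC(C3)Oc3ccccc3)=O)c12)[C:5](=O)[C:3]#CC`

The moving part is the ring C8-C2-C6-C4-C1-N7, which holds an acyl group on N7 and a fused heteroaryl arm, through N9, on C4: `[N:7]1([CH2:1][C@H:4]([CH2:6][CH2:2][CH2:8]1)[NH:9]c1ncnc2[nH]cc(C(N3CC(C3)Oc3ccccc3)=O)c12)[C:5](=O)[C:3]#CC` The carbonyl carbon C5 sits on N7 and bears the alkyne, while N9 links C4 to the pyrimidine part of the arm, whose pyrrole part holds a carboxamide to an azetidine with a phenoxy group. What happens here is a piperidine ring moving out of its chair. The chair is the one in which N9 on C4 is axial. The path starts from this chair, which need not be the lower one. The source of both geometries and energies is OrbMol v2 (a neural network potential).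

The forecaster began at N7, reasoning that the alkynyl acyl group held that nitrogen nearly flat and conjugated with the carbonyl, which softened the torsions around it and removed any nitrogen inversion from the path. The ring was therefore expected to distort mainly at the C2, C6 and C8 end, with the amide plane kept intact, and the barrier was placed somewhat below that of a plain carbocyclic ring. The axial N9 on C4 was judged cheap, as its only axial partners were hydrogens and the flat N7 removed one such contact; the forecaster also mistakenly counted a clash of the acyl group with equatorial substituents beside the nitrogen, though C1 and C8 are unsubstituted and C4 is not bonded to N7. The N9 hydrogen was taken to point toward the carbonyl of the pyrrole carboxamide in an internal hydrogen bond that stayed intact during the ring motion, while the heteroaryl arm swung along and the phenoxy azetidine stayed a spectator. The twist-boat was placed somewhat nearer the chair than in a carbon ring, as the flat nitrogen reduced eclipsing and the axial group's strain was partly relieved.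

The ring begins as a chair and finishes as a boat-like form. Numbers mean gas-phase electronic energy, measured from the starting form. The step passes over a barrier of 9.0 kcal/mol. The path was followed from one starting conformer. On the barrier the forecaster gave 9.5 kcal/mol, which is 0.5 kcal/mol too high. Counted from the start, the final form is 4.1 kcal/mol higher. The guess of 4.0 kcal/mol for the end minus the start ended up 0.1 kcal/mol too low. The final form sits behind a return barrier of 4.9 kcal/mol. The potential aims to copy ωB97M-V with def2-TZVPD. At the top the total of the bond angles around N7 comes to 358°; it is about 355° in the chair and about 355° in the boat-like form. The departure from flat about C5-N7 is about 5° at the top. The step ends short of the other chair, which was not calculated.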